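`[CH2:3]=[O+:2][O-:4].CC(=O)N(C)[CH:5]=[CH2:9]`

Bonds to make are C3-C5 and O4-C9, and no atom pair gets broken apart outright: `[CH2:3]=[O+:2][O-:4].CC(=O)N(C)[CH:5]=[CH2:9]>>CC(=O)N(C)[C@@H:5]1[CH2:3][O:2][O:4][CH2:9]1`.

The step drawn here, read from left to right, is a 1,3-dipolar cycloaddition of a carbonyl oxide to an alkene.

Reading the left side: the carbonyl oxide is a three-atom chain. C3 is a methylene carbon, double-bonded to O2, which carries the formal positive charge, and O4 is the terminal oxygen with the formal negative charge. The alkene partner has C5 as its substituted carbon, bearing one hydrogen and an amide nitrogen; that nitrogen also carries a methyl group and an acetyl group. C9 is the alkene's methylene end. The right side is one neutral molecule, a saturated five-membered ring running C5, C3, O2, O4, C9 and back to C5, with its two oxygens adjacent. C3-O2 drops to a single bond, and C5-C9 drops to a single bond. The formal charges on O2 and O4 are gone. C5 is the one ring atom with a substituent: the amide nitrogen, next to its hydrogen.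

Each reaction energy is taken between the separate, relaxed molecules of the two sides; electronic energies in the gas phase are used throughout; only the level of the energy changes: the geometries are those of B3LYP-D3(BJ)/def2-SVP. This step's reaction energy is -61.6 kcal/mol at B3LYP-D3(BJ)/def2-SVP and -54.4 kcal/mol at B3LYP-D3(BJ)/def2-TZVP: the reaction energy shifts by +7.2 kcal/mol. Among the 241 steps counted for this class, the shift has a median of +7.1 kcal/mol, eight of ten from +6.5 kcal/mol to +8.1 kcal/mol; among those counted, this step lies inside that span. On a further step of the class, the estimate of the reaction energy at B3LYP-D3(BJ)/def2-TZVP is the value at B3LYP-D3(BJ)/def2-SVP plus 7.1 kcal/mol; the margin is 1.0 kcal/mol (how far the span above reaches from its median); the margin is on the shift between the two levels alone, not on how accurate either level is. This step by the rule: -61.6 kcal/mol plus 7.1 kcal/mol comes to -54.5 kcal/mol, against -54.4 kcal/mol at B3LYP-D3(BJ)/def2-TZVP, 0.1 kcal/mol away, inside the margin. B3LYP-D3(BJ)/def2-TZVP puts this step's reaction energy too high: on the same geometries ωB97M-V/def2-TZVP gives -65.0 kcal/mol.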